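Groups at the reacting atoms, read off `CC(=O)O[CH:5]=[C:4](C)C`: C5 bears one hydrogen and the oxygen of an acetate group, and C4 bears two methyl groups. C5 and C4 share the double bond of this alkene. The carbonyl and the methyl of the acetate group are drawn the same on both sides of the arrow, and so are the two methyl groups on C4. The partner, `[N-:3]=[N+:7]=[O:1]`, is a chain of three atoms with nothing else attached: N3 at one end with a formal negative charge, N7 in the middle with a formal positive charge, O1 at the other end. N3-N7 and O1-N7 are both drawn as double bonds. Written out, the step is `[N-:3]=[N+:7]=[O:1].CC(=O)O[CH:5]=[C:4](C)C>>CC(=O)O[C@H:5]1[O:1][N:7]=[N:3][C:4]1(C)C`. The step drawn here, read from left to right, is a 1,3-dipolar cycloaddition of nitrous oxide to an alkene.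

Two bonds form. O1, the oxygen end of the chain, bonds to C5, the carbon with the acetate group, and O1-C5 is a new bond. N3, the nitrogen end, bonds to C4, the carbon with the two methyl groups, and N3-C4 is a new bond. C5-C4 drops to a single bond, and O1-N7 drops to a single bond. N3-N7 is drawn as a double bond on both sides of the arrow. The formal charges on N3 and N7 are gone from the drawn product. New in `CC(=O)O[C@H:5]1[O:1][N:7]=[N:3][C:4]1(C)C` is a ring of five atoms. C5 now bears two oxygens and a hydrogen and is drawn as a stereocentre of one configuration, and C4 now bears a nitrogen beside its two methyl groups.

Electronic energies in the gas phase, barriers from the separated molecules; both levels on geometries from B3LYP-D3(BJ)/def2-SVP. This step's barrier reads 32.5 kcal/mol at M06-2X/def2-TZVP and 29.3 kcal/mol at ωB97M-V/def2-TZVP, a move by -3.2 kcal/mol. Among the 75 steps of its class computed alike the median move is -3.1 kcal/mol; between -3.5 kcal/mol and -2.7 kcal/mol lie eight of ten: this step lies inside that span. For a next step of this class computed alike: add the class's median to the barrier at M06-2X/def2-TZVP and allow for 0.4 kcal/mol: in eight of ten or more of these steps the sum lay that near the barrier at ωB97M-V/def2-TZVP. This step's own sum, 29.4 kcal/mol, misses its barrier at ωB97M-V/def2-TZVP by 0.1 kcal/mol: within the allowance; without the median added the miss is 3.2 kcal/mol; this step is one of the 75 steps counted.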